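The exam question: for the step below, what barrier and reaction energy does each of four levels give on one set of geometries, and how far does each barrier differ from the barrier at the level of those geometries?

In the first partner, `O=[C:2]=[C:5](Cl)Cl`, C5 carries two chlorine atoms and is doubly bonded to C2, and C2 is doubly bonded to oxygen. In the second partner, `CC(C)(F)[C:6]#[CH:4]`, C4 and C6 share a triple bond. C4 carries one hydrogen, and C6 carries a carbon bearing a fluorine atom and two methyl groups. The drawn product is `CC(C)(F)[C:6]1=[CH:4][C:5](Cl)(Cl)[C:2]1=O`. Two bonds form, C5-C4 and C2-C6, so C2, C5, C4 and C6 make up a four-membered ring. C5-C2 drops to a single bond, and C6-C4 drops to a double bond. The oxygen stays on C2, and both chlorine atoms stay on C5.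

As drawn, from left to right, this step is a [2+2] cycloaddition of a ketene with an alkyne to a cyclobutenone.

The saddle point and the minima on both sides were optimised at B3LYP-D3(BJ)/def2-SVP, and every other level is a single point on those geometries. How high is the barrier at each level? What reaction energy does each level give? Energies are given in electronic energy at B3LYP-D3(BJ)/def2-SVP in the gas phase and a barrier is counted from the separated molecules, unless something else is named.

The level of the geometries assigns the step a 10.7 kcal/mol barrier at B3LYP-D3(BJ)/def2-SVP in the gas phase, in electronic energy, above the separated molecules. Two of the single points change the basis set alone. The first of these gives a 9.3 kcal/mol barrier at B3LYP-D3(BJ)/6-31G(d)//B3LYP-D3(BJ)/def2-SVP in the gas phase, in electronic energy, above the separated molecules. The second gives a 14.6 kcal/mol barrier at B3LYP-D3(BJ)/def2-TZVP//B3LYP-D3(BJ)/def2-SVP in the gas phase, in electronic energy, above the separated molecules. The remaining single point keeps the basis set of the geometry's level and changes the functional, and it gives a 14.6 kcal/mol barrier at ωB97X-D/def2-SVP//B3LYP-D3(BJ)/def2-SVP in the gas phase, in electronic energy, above the separated molecules.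

Now the reaction energies, taken in the same order. The level of the geometries assigns the step a reaction energy of -60.6 kcal/mol at B3LYP-D3(BJ)/def2-SVP in the gas phase, in electronic energy, between the separate, relaxed molecules of the two sides. The first change of basis set gives a reaction energy of -63.2 kcal/mol at B3LYP-D3(BJ)/6-31G(d)//B3LYP-D3(BJ)/def2-SVP in the gas phase, in electronic energy, between the separate, relaxed molecules of the two sides. The second gives a reaction energy of -53.5 kcal/mol at B3LYP-D3(BJ)/def2-TZVP//B3LYP-D3(BJ)/def2-SVP in the gas phase, in electronic energy, between the separate, relaxed molecules of the two sides. The change of functional gives a reaction energy of -65.7 kcal/mol at ωB97X-D/def2-SVP//B3LYP-D3(BJ)/def2-SVP in the gas phase, in electronic energy, between the separate, relaxed molecules of the two sides.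

Which way, and by how much, does each barrier differ from the barrier at the level of the geometries? With B3LYP-D3(BJ)/def2-SVP as the reference, B3LYP-D3(BJ)/6-31G(d)//B3LYP-D3(BJ)/def2-SVP gives a barrier, counted from the separated molecules, that is 1.4 kcal/mol lower, in electronic energy in the gas phase. Then, for the second change of basis set, with B3LYP-D3(BJ)/def2-SVP as the reference, B3LYP-D3(BJ)/def2-TZVP//B3LYP-D3(BJ)/def2-SVP gives a barrier, counted from the separated molecules, that is 3.9 kcal/mol higher, in electronic energy in the gas phase. And for the change of functional, with B3LYP-D3(BJ)/def2-SVP as the reference, ωB97X-D/def2-SVP//B3LYP-D3(BJ)/def2-SVP gives a barrier, counted from the separated molecules, that is 3.9 kcal/mol higher, in electronic energy in the gas phase.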